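`C[C@H](OC(F)(F)F)[CH:8]=[O+:2][BH3-:1]`

Notes for later. Next to the reacting carbon C8 sits a stereocentre bearing a methyl group, a hydrogen and a trifluoromethoxy group; C8 has one hydrogen of its own. Bound to the carbonyl oxygen O2 is boron B1 with its three hydrogens, H1 among them. Drawn out, the step is `C[C@H](OC(F)(F)F)[CH:8]=[O+:2][BH3-:1]>>C[C@H](OC(F)(F)F)[CH2:8][O:2][BH2:1]`. The step drawn here, read from left to right, is a hydride shift from boron to carbon in the Lewis adduct of a borane and a carbonyl compound.

In the reactant C8 is double-bonded to O2, and O2 also holds B1, with a positive formal charge on O2 and a negative formal charge on B1. H1 passes from B1 to C8: the bond H1-C8 forms and B1-H1 breaks. C8-O2 drops to a single bond. C8 ends up as a methylene carbon carrying the former H1 and its original hydrogen, attached to O2 and the stereocentre. The product has no formal charges: O2 is a neutral oxygen linking C8 and B1, and B1 has two hydrogens, with three bonds in all.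

The geometries are those optimised in the gas phase, and a solvent model enters by single-point energies on them; barriers are heights above the reactant at its lowest located minimum; barriers are told in electronic energy, at B3LYP-D3(BJ)/def2-SVP. In the gas phase this step's barrier is 14.5 kcal/mol; in a conductor-like polarizable continuum model of toluene it is 16.4 kcal/mol; that makes a shift of +1.9 kcal/mol. Among the steps counted for the class, 257 in all, the shift of the barrier has +1.5 kcal/mol as its median and +1.1 kcal/mol to +1.9 kcal/mol as the span of eight in ten; this step, itself counted, lies at the upper edge of that span. If a further step of this class is in question, its barrier in the gas phase plus 1.5 kcal/mol stands for the one in the conductor-like model of toluene; the margin on that is 0.4 kcal/mol, the span's greatest distance from the median; the margin speaks of the shift alone and leaves open whether the continuum model is right. Carried out on this step, the rule gives 14.5 kcal/mol plus 1.5 kcal/mol, that is 16.0 kcal/mol; the barrier computed in the conductor-like model of toluene is 16.4 kcal/mol; the two lie 0.4 kcal/mol apart, inside the margin; with nothing added the gap would be 1.9 kcal/mol.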